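What lay before the forecaster were the structures, the bonds that change, the level and the medium, and no number of the calculation. The reactant is `CC[C@H]1[C@H:9]2[N:2]=[N:1][C@:6](C)([N:4]=[N:3]2)[C@@H]1[N+](=O)[O-]`. C6 carries the methyl group and C9 a hydrogen. N1 and N2 share one nitrogen-nitrogen double bond, N3 and N4 the other, and both pairs bridge C6 and C9. C6-N4 and N3-C9 break, and N3 and N4 leave as dinitrogen. C6-N1 and C9-N2 each rise to a double bond, while N2-N1 drops to a single bond. What remains is `CC[C@H]1C=NN=C(C)[C@@H]1[N+](=O)[O-]`, a six-membered ring that keeps the ethyl and nitro groups.

How easy should this loss of dinitrogen be? The forecaster reasoned that the very stable triple bond of dinitrogen would supply a strong driving force. It expected one of the easiest fragmentations of its kind, with a low barrier.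

How should the two breaking bonds differ? The forecaster argued that C6-N4 would be the weaker bond, on the fully substituted carbon. The forecaster thought the nitro group near C6 would slightly disfavour positive charge there and that the methyl group would compensate. It expected C6-N4 to be the longer bond at the transition state, with both bonds far stretched and the imbalance staying small.

What should the transition state look like? The forecaster reasoned that a strongly exothermic step with a low barrier would have a transition state resembling the reactant. It concluded that the position would be early.

Now the energies of the step. For these, what follows is electronic energy at ωB97M-V/def2-TZVP on geometries from B3LYP-D3(BJ)/def2-SVP in the gas phase wherever nothing else is named, with each barrier counted from the reactant at its lowest located minimum. Between the two sides, the calculation places a reaction energy of -36.7 kcal/mol in electronic energy between the separate, relaxed molecules of the two sides at ωB97M-V/def2-TZVP//B3LYP-D3(BJ)/def2-SVP in the gas phase.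

How high is the barrier itself? On the geometries optimised at B3LYP-D3(BJ)/def2-SVP, the saddle point's and those of the minima on both sides, the barrier in electronic energy above the reactant at its lowest located minimum in the gas phase comes to 8.8 kcal/mol at B3LYP-D3(BJ)/def2-SVP, 8.4 kcal/mol at B3LYP/6-31G(d), 8.7 kcal/mol at B3LYP-D3(BJ)/6-31G(d), 12.2 kcal/mol at ωB97X-D/def2-TZVP and 11.9 kcal/mol at ωB97M-V/def2-TZVP. The blind forecast of 12.0 kcal/mol for the barrier in electronic energy above the reactant at its lowest located minimum at ωB97M-V/def2-TZVP//B3LYP-D3(BJ)/def2-SVP in the gas phase lies 0.1 kcal/mol over the calculated value and counts as a hit.

How far do the breaking bonds stretch? The optimised structures give a C6-N4 distance of 1.49 Å at the reactant end of the path and a C6-N4 distance of 1.84 Å at the transition state. The forecast of 2.12 Å for C6-N4 is 0.28 Å longer than the calculated value. The other breaking bond has an N3-C9 distance of 1.47 Å at the reactant end of the path and an N3-C9 distance of 1.78 Å at the transition state. The forecast of 2.02 Å for N3-C9 is 0.24 Å longer than the calculated value.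

What, then, is the character of the transition state? The charges are IAO charges and the bond orders are of Wiberg's kind, in the IAO basis, at B3LYP-D3(BJ)/def2-SVP. The breaking bonds stand at a bond order of 0.54 for C6-N4 at the transition state and a bond order of 0.59 for N3-C9. Within the ring, the calculation has a bond order of 1.26 for C6-N1, a bond order of 1.26 for C9-N2 and a bond order of 1.55 for N2-N1. The departing nitrogen pair has a bond order of 2.34 for N4-N3. C6-N4 has made 43% of its change in bond order, and N3-C9 has made 39% of its change in bond order. On average the two breaking bonds stand at 41% of their change in bond order. C6-N4 and N3-C9 are about equally far along at the transition state, and the calculation assigns a synchronicity of 0.95 at the transition state. The path runs in one stage. As for its position on the path, the blind forecast that the transition state would be early does not hold: the saddle point is central.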